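`[H]/N=C/O[C-:5]=[O+:8][CH3:3]`

Notes to self on a methyl shift. The atoms in which the bonds change are C3, C5 and O8, and at the transition state they form a ring of three atoms. The whole step is `[H]/N=C/O[C-:5]=[O+:8][CH3:3]>>[H]/N=C/O[C:5](=[O:8])[CH3:3]`.

Reading the reactant `[H]/N=C/O[C-:5]=[O+:8][CH3:3]`: the methyl carbon C3 hangs on O8, which is drawn with a formal positive charge and a double bond to C5. C5 carries the formal negative charge, and its other neighbour is the oxygen that ties it to the imine end of the molecule. In the product `[H]/N=C/O[C:5](=[O:8])[CH3:3]` the methyl group is bonded to C5, O8 is a plain carbonyl oxygen, and both formal charges are gone. So the bookkeeping is short. C3-O8 breaks. C3-C5 forms. The imine end looks the same in both drawings and takes no part in the list of changing bonds.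

Questions to put to the saddle point: how stretched is the old bond to the methyl carbon, how close is the new one, and which of the two has come further?

Geometry to begin with. The calculation gives a C3-O8 distance of 1.44 Å in the reactant as the data set optimised it, and at the saddle point it gives lengths of 1.80 Å for C3-O8 and 1.91 Å for C3-C5 at the transition state. For reference, the calculation gives a C3-C5 distance of 1.51 Å in the product as the data set optimised it.

Lengths of two different kinds of bond are awkward to set against each other, and bond orders are the cleaner measure. A definition for that: by bond order is meant the Wiberg bond order in the IAO basis, by charge the IAO charge, at B3LYP-D3(BJ)/def2-SVP on the data set's geometries. The calculation puts C3-O8 with a bond order of 0.47 at the transition state and C3-C5 with a bond order of 0.49. As shares of the change, C3-O8 has made 52% of its change in bond order, and C3-C5 has made 48% of its change in bond order. The verdict on the pair: C3-O8 and C3-C5 are about equally far along at the transition state. On where the saddle point stands between the two sides, this is a central transition state.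

What about the third edge of the ring? The calculation has C5-O8 with a bond order of 1.47 at the transition state.

Does the methyl carbon carry much charge while it sits between its two partners? The calculation finds -0.18 e on C3 in the reactant as the data set optimised it, against -0.22 e on C3 at the transition state. The formally negative carbon is worth a look too: the calculation gives 0.10 e on C5 in the reactant as the data set optimised it, against 0.21 e on C5 at the transition state.

Now the energies, with the convention stated once: barriers are counted from the reactant as the data set optimised it; unless something else is named they are given in electronic energy, in the gas phase, at B97-D3/def2-mSVP. The energies at B97-D3/def2-mSVP are those of the data set of Grambow, Pattanaik and Green; the set checked that the motion of the imaginary mode fits the bonds that change and reports no path followed down from the saddle point; bond orders, charges and any energy named at B3LYP-D3(BJ)/def2-SVP are ours, on the data set's geometries. The data set lists this step in the opposite direction: the side told here as the reactant is the one that it lists as the product, and the barrier told here is counted from the data set's own energies of the saddle point and of that side.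

How high is the climb? The calculation gives a barrier of 42.3 kcal/mol in electronic energy at B97-D3/def2-mSVP in the gas phase (above the reactant as the data set optimised it). How do the two sides compare? The calculation gives a -63.7 kcal/mol reaction energy in electronic energy at B97-D3/def2-mSVP in the gas phase (between the two sides as the data set optimised them). And the way back? For that the calculation gives a reverse barrier in electronic energy at B97-D3/def2-mSVP in the gas phase (above the product as the data set optimised it) that comes to 106.0 kcal/mol.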